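`C[Si](C)(C)C[C:6]([N-:7][N+:5]#[C:1]C)=[O:8]`

A methyl group sits on C1 and a methylene carrying a trimethylsilyl group sits on C6 in the step drawn as `C[Si](C)(C)C[C:6]([N-:7][N+:5]#[C:1]C)=[O:8]>>C[Si](C)(C)C[c:6]1[n:7][n:5][c:1](C)[o:8]1`. The step drawn here, read from left to right, is a ring closure of an N-acyl nitrile imine to a 1,3,4-oxadiazole. The reactant is an open chain: C1 is triple-bonded to N5, N5 is bonded to N7, and N7 is bonded to the carbonyl carbon C6, whose oxygen is O8. N5 bears a formal positive charge and N7 a formal negative charge. The silicon atom carries three methyl groups and is bonded to the methylene carbon. Neither C1 nor C6 bears a hydrogen. The one bond drawn as new is C1-O8, between the carbonyl oxygen and the carbon that bears the methyl group. The product is a neutral ring of five atoms, with O8, C1, N5, N7 and C6 in that order. C6-O8 drops to a single bond, N7-C6 rises to a double bond, and C1-N5, a triple bond in the reactant, is a double bond in the product. Each barrier stands above the reactant at its lowest located minimum; barriers are told in electronic energy, at B3LYP-D3(BJ)/def2-SVP; the structures are the gas-phase ones throughout, and a solvent model is laid on them in single-point calculations. For this step a barrier of 6.5 kcal/mol in the gas phase stands beside one of 7.2 kcal/mol in a conductor-like polarizable continuum model of toluene: the change of medium shifts the barrier by +0.7 kcal/mol. Taking the 134 counted steps of the class together, a median shift of +0.8 kcal/mol is found, and a span of +0.3 kcal/mol to +1.0 kcal/mol for eight of ten; this step belongs to those counted and lies within that span. Where a further step of this class comes in, the estimate of the barrier in the conductor-like model of toluene is the value in the gas phase plus 0.8 kcal/mol; that estimate has a margin of 0.5 kcal/mol, the farthest that the span runs from its median; the margin is as wide as the shift scatters in the class and says nothing of a model's accuracy; the margin of this class is larger than half of its median shift (0.5 kcal/mol against 0.8 kcal/mol): in eight of ten counted steps the barrier shifts the same way, by +0.3 kcal/mol at one end and +1.0 kcal/mol at the other. This step's barrier by the rule is 6.5 kcal/mol plus 0.8 kcal/mol, which is 7.3 kcal/mol, while the conductor-like model of toluene gives 7.2 kcal/mol; the gap, 0.1 kcal/mol, lies inside the margin; without the 0.8 kcal/mol of the rule the gap is 0.7 kcal/mol.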